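`C[C@@H:3](c1cccc(C#N)c1)/[CH:5]=[CH:1]\[CH:2]=[CH2:9]`

The bonds at stake are H3-C3 and H3-C9, in the step `C[C@@H:3](c1cccc(C#N)c1)/[CH:5]=[CH:1]\[CH:2]=[CH2:9]>>C/[C:3](c1cccc(C#N)c1)=[CH:5]\[CH:1]=[CH:2]/[CH3:9]`. On the left H3 is attached to C3, the carbon that also bears a methyl group and a benzene ring with a cyano group. On the right the former H3 is attached to C9, which was the methylene end of the chain and is now a methyl group. So H3-C3 breaks and H3-C9 forms. The chain in between has to change with them: C3-C5 rises to a double bond, C5-C1 drops to a single bond, C1-C2 rises to a double bond and C2-C9 drops to a single bond. The step drawn here, read from left to right, is a [1,5]-sigmatropic hydrogen shift.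

What has to be known before any barrier for this step means anything? Where the structures came from, to begin with. The saddle point and the minima on both sides were optimised at B3LYP-D3(BJ)/def2-SVP, and every other level here is a single point on those geometries. Two questions are then open. How high is the barrier at the level of the geometries, and where does the product lie? And what does each other level give for the same structures, and by how much does it stand apart from the opening value?

What follows is electronic energy at B3LYP-D3(BJ)/def2-SVP in the gas phase, with each barrier counted from the reactant at its lowest located minimum, wherever nothing else is named. The height comes first: the calculation finds a barrier of 32.7 kcal/mol in electronic energy above the reactant at its lowest located minimum at B3LYP-D3(BJ)/def2-SVP in the gas phase. Between the two ends of the step there is a -7.2 kcal/mol reaction energy in electronic energy between the reactant and the product, each at its lowest located minimum at B3LYP-D3(BJ)/def2-SVP in the gas phase.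

That leaves the second question. Three of the other levels share one functional, and they come one basis set after another. The opening single point brings a barrier of 35.5 kcal/mol in electronic energy above the reactant at its lowest located minimum at M06-2X/6-31G(d)//B3LYP-D3(BJ)/def2-SVP in the gas phase. For the ends of the step it brings a -6.4 kcal/mol reaction energy in electronic energy between the reactant and the product, each at its lowest located minimum at M06-2X/6-31G(d)//B3LYP-D3(BJ)/def2-SVP in the gas phase. How far does that barrier stand from the opening value? In electronic energy in the gas phase, the change from B3LYP-D3(BJ)/def2-SVP to M06-2X/6-31G(d)//B3LYP-D3(BJ)/def2-SVP raises the barrier, counted from the reactant at its lowest located minimum, by 2.8 kcal/mol.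

The second basis set yields a barrier of 36.1 kcal/mol in electronic energy above the reactant at its lowest located minimum at M06-2X/6-311+G(d,p)//B3LYP-D3(BJ)/def2-SVP in the gas phase. Its figure for the ends is a -4.8 kcal/mol reaction energy in electronic energy between the reactant and the product, each at its lowest located minimum at M06-2X/6-311+G(d,p)//B3LYP-D3(BJ)/def2-SVP in the gas phase. And the distance this time? In electronic energy in the gas phase, the change from B3LYP-D3(BJ)/def2-SVP to M06-2X/6-311+G(d,p)//B3LYP-D3(BJ)/def2-SVP raises the barrier, counted from the reactant at its lowest located minimum, by 3.4 kcal/mol.

The third basis set has to answer the same questions. It yields a barrier of 36.4 kcal/mol in electronic energy above the reactant at its lowest located minimum at M06-2X/def2-TZVP//B3LYP-D3(BJ)/def2-SVP in the gas phase, and for the ends of the step a -5.5 kcal/mol reaction energy in electronic energy between the reactant and the product, each at its lowest located minimum at M06-2X/def2-TZVP//B3LYP-D3(BJ)/def2-SVP in the gas phase. In electronic energy in the gas phase, the change from B3LYP-D3(BJ)/def2-SVP to M06-2X/def2-TZVP//B3LYP-D3(BJ)/def2-SVP raises the barrier, counted from the reactant at its lowest located minimum, by 3.7 kcal/mol.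

Two levels with other functionals remain to be checked. The first of them gives a barrier of 31.7 kcal/mol in electronic energy above the reactant at its lowest located minimum at PBE0-D3(BJ)/def2-TZVP//B3LYP-D3(BJ)/def2-SVP in the gas phase. Its counterpart for the ends is a -7.1 kcal/mol reaction energy in electronic energy between the reactant and the product, each at its lowest located minimum at PBE0-D3(BJ)/def2-TZVP//B3LYP-D3(BJ)/def2-SVP in the gas phase. What is the distance here? In electronic energy in the gas phase, the change from B3LYP-D3(BJ)/def2-SVP to PBE0-D3(BJ)/def2-TZVP//B3LYP-D3(BJ)/def2-SVP moves the barrier, counted from the reactant at its lowest located minimum, by 1.0 kcal/mol: the two values count as about the same.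

The last one gives a barrier of 36.8 kcal/mol in electronic energy above the reactant at its lowest located minimum at ωB97X-D/def2-TZVP//B3LYP-D3(BJ)/def2-SVP in the gas phase. For the ends of the step it gives a -5.1 kcal/mol reaction energy in electronic energy between the reactant and the product, each at its lowest located minimum at ωB97X-D/def2-TZVP//B3LYP-D3(BJ)/def2-SVP in the gas phase. One distance is still unknown. In electronic energy in the gas phase, the change from B3LYP-D3(BJ)/def2-SVP to ωB97X-D/def2-TZVP//B3LYP-D3(BJ)/def2-SVP raises the barrier, counted from the reactant at its lowest located minimum, by 4.1 kcal/mol.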